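The cyclopentyl member: `C[C:3]#[CH:8].C1CCC([S:4][OH:1])C1>>C[C:3](=[CH2:8])[S@:4](C1CCCC1)=[O:1]`. The 3-methoxyphenyl member: `C[C:3]#[CH:8].COc1cccc([S:4][OH:1])c1>>COc1cccc([S@:4]([C:3](C)=[CH2:8])=[O:1])c1`. As drawn, from left to right, either reaction is a syn addition of a sulfenic acid to an alkyne over five centres, giving the vinyl sulfoxide.

The single change between the two structures is the group on S4: cyclopentyl in the cyclopentyl member, 3-methoxyphenyl in the 3-methoxyphenyl member. The cyclopentyl group is a saturated ring of five carbons. The 3-methoxyphenyl group is a benzene ring of six carbons with a methoxy group meta to the ring carbon that carries sulfur. Each reaction joins two molecules. One is propyne, common to both members, with C8 as its terminal carbon and C3 as the internal carbon that carries the methyl group. The other is the sulfenic acid, in which S4 bears O1 and O1 bears H1. In both members two bonds form and one breaks: C3-S4 forms, C8-H1 forms, and O1-H1 breaks. C8-C3, triple in propyne, is a double bond in the product. O1 stays on S4, drawn double in the product. The changed group sits directly on S4, an atom that gains a bond, and its own bond to S4 stays intact. The methoxy group stands further off, on the ring. The products are vinyl sulfoxides, in which S4 carries O1, the changed group and C3, and C3 carries the methyl group and a methylene end, C8.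

Every barrier below is computed at B3LYP-D3(BJ)/def2-SVP in the gas phase; both members' barriers are counted from the separated molecules; at 1.0 kcal/mol or less a gap counts as too close to call; one set of geometries, from B3LYP-D3(BJ)/def2-SVP, serves both kinds of energy, and the harmonic frequencies come from there too; the free energies are for 298.15 K, each molecule taken as an ideal gas at 1 atm; at the saddle point the two molecules move as one: of two molecules' translation and rotation only one molecule's is left, and the free energy counts that loss where the electronic energy does not. In electronic energy, the cyclopentyl member has a barrier of 7.5 kcal/mol and the 3-methoxyphenyl member one of 6.4 kcal/mol; the gap is 1.1 kcal/mol, and the lower barrier is the 3-methoxyphenyl member's. In free energy the barrier is 17.4 kcal/mol for the cyclopentyl member and 16.3 kcal/mol for the 3-methoxyphenyl member, a gap of 1.1 kcal/mol with the 3-methoxyphenyl member as the lower. Between electronic energy and free energy the two barriers move by +9.9 kcal/mol (the cyclopentyl member) and +9.9 kcal/mol (the 3-methoxyphenyl member); the gap, the 3-methoxyphenyl member's barrier less the cyclopentyl member's, stays at -1.1 kcal/mol: unchanged to the tenth. Among 212 counted pairs that 169 reactions of the class form, 10.8 kcal/mol is the median size of a barrier's move and 0.3 kcal/mol that of a gap's; eight of ten gaps move by 0.7 kcal/mol or less; among the 99 pairs with a called gap in electronic energy the order is the same in free energy for 86, the other way round for none and too close to call for 13; this pair is among those counted. Should a further pair of this class come up, the gap in free energy is estimated as the gap in electronic energy, plus or minus 0.7 kcal/mol in eight cases of ten; the barriers themselves move at least twice as far: 10.8 kcal/mol in the median against 0.3 kcal/mol; these numbers are on the change of the kind of energy alone, not on how true the harmonic treatment is. Worked on this pair: a move of 0.0 kcal/mol, within the allowance of 0.7 kcal/mol; the order of the two holds, with the 3-methoxyphenyl member the lower in electronic energy as in free energy.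

How often such an estimate holds was counted on some computed cases of the class; for further cases it may hold less often.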